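`CC(C)[C:1](C)=[C:2]=O.COC(=O)[CH:8]=[O:9]>>COC(=O)[C@H:8]1[C@:1](C)(C(C)C)[C:2](=O)[O:9]1`

`CC(C)[C:1](C)=[C:2]=O.CC(C)[CH:8]=[O:9]>>CC(C)[C@@:1]1(C)[C:2](=O)[O:9][C@@H:8]1C(C)C`

Each of the two reactions drawn here, read from left to right, is a [2+2] cycloaddition of a ketene with a carbonyl compound to a beta-lactone.

The one difference between the two reactions is the group on C8: the methoxycarbonyl member carries a methoxycarbonyl group there, the isopropyl member an isopropyl group. The ketene is the same molecule in each member. Its C1 bears a methyl group and an isopropyl group and is doubly bonded to C2, and C2 is doubly bonded to its oxygen. The partner in each member is an aldehyde, with C8 holding one hydrogen and doubly bonded to O9. In both reactions, C1-C8 forms and C2-O9 forms, while none of the drawn connections between atoms breaks. C1-C2 drops to a single bond, and C8-O9 drops to a single bond. The varied group is attached directly to a reacting atom: C8 is one end of the new bond C1-C8. The isopropyl group on C1 is a separate group and stays unchanged across the pair. Each product is a beta-lactone, a four-membered ring of C1, C2, O9 and C8. In that ring, C2 keeps its carbonyl oxygen, C1 holds the methyl and isopropyl groups, and C8 holds its hydrogen and the varied group.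

At 1.0 kcal/mol or less a gap counts as too close to call; all barriers here are electronic energies in the gas phase; the geometries come from B3LYP-D3(BJ)/def2-SVP for both levels; either member's barrier starts from the separated molecules.

At M06-2X/def2-TZVP, the methoxycarbonyl member has a barrier of 22.7 kcal/mol and the isopropyl member one of 25.9 kcal/mol; the gap is 3.2 kcal/mol, and the lower barrier is the methoxycarbonyl member's.

At ωB97M-V/def2-TZVP the barrier is 21.2 kcal/mol for the methoxycarbonyl member and 24.7 kcal/mol for the isopropyl member, a gap of 3.5 kcal/mol with the methoxycarbonyl member as the lower.

Going from M06-2X/def2-TZVP to ωB97M-V/def2-TZVP, the barrier of the methoxycarbonyl member moves by -1.5 kcal/mol, that of the isopropyl member by -1.2 kcal/mol: the gap (the isopropyl member's barrier less the methoxycarbonyl member's) goes from +3.2 kcal/mol to +3.5 kcal/mol and so moves by 0.3 kcal/mol.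

Across 461 counted pairs of 357 reactions in this class, 1.0 kcal/mol is the median size of a barrier's move and 0.2 kcal/mol that of a gap's; eight of ten gaps move by 0.6 kcal/mol or less; counted over the 335 pairs whose gap is called at M06-2X/def2-TZVP: the same order at ωB97M-V/def2-TZVP in 322, the other order in none, too close to call in 13; the count takes in this pair too.

For a further pair of this class, the gap at ωB97M-V/def2-TZVP is estimated as the gap at M06-2X/def2-TZVP, plus or minus 0.6 kcal/mol in eight cases of ten; a barrier by itself moves by 1.0 kcal/mol in the median, at least twice as far as a gap (0.2 kcal/mol); the 0.6 kcal/mol comes from the spread of the gaps' moves and says nothing of the error of either level.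

This pair's own move of the gap, 0.3 kcal/mol, lies within the 0.6 kcal/mol that covers eight cases of ten; the methoxycarbonyl member has the lower barrier at M06-2X/def2-TZVP and at ωB97M-V/def2-TZVP alike: the order holds.

How often such an estimate holds was counted on some computed cases of the class; for further cases it may hold less often.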